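Start with the groups around the reacting atoms in `CC(C)(C)[NH2+:8][BH3-:9].C[CH:3]=[O:6]>>CC(C)(C)[NH:8][BH2:9].C[CH2:3][OH:6]`. On the left, N8 carries a tert-butyl group, two hydrogens, one of them H8, and the boron B9. As drawn, N8 has a formal plus charge and B9 a formal minus charge. B9 carries three hydrogens, one of them H9. In the partner, C3 carries a methyl group and one hydrogen and is double-bonded to O6.

The step drawn here, read from left to right, is a transfer of two hydrogens from an amine borane to a carbonyl group.

Two bonds must form, H8-O6 and H9-C3. Two must break, H8-N8 and B9-H9. C3-O6 drops to a single bond. For a chemist, the plain question is how high the barrier is. The next questions are which kind of energy that figure is quoted in, and where the count starts.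

Unless something else is named, an energy here is an electronic energy at ωB97M-V/def2-TZVP on geometries from B3LYP-D3(BJ)/def2-SVP in the gas phase, and a barrier is counted from the separated molecules. On that footing, the calculation finds a barrier of 4.5 kcal/mol in electronic energy above the separated molecules at ωB97M-V/def2-TZVP//B3LYP-D3(BJ)/def2-SVP in the gas phase.

Now go through the kinds of energy one at a time. With zero-point energy included, the step has a barrier of 4.5 kcal/mol in electronic energy with zero-point energy above the separated molecules at ωB97M-V/def2-TZVP//B3LYP-D3(BJ)/def2-SVP in the gas phase. Enthalpy comes next, with a barrier of 3.4 kcal/mol in enthalpy above the separated molecules at ωB97M-V/def2-TZVP//B3LYP-D3(BJ)/def2-SVP in the gas phase.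

The height that enters the rate constant of a step is the climb to the saddle point once heat and disorder at a set temperature are counted in.

For this step, the computed value is a barrier of 17.2 kcal/mol in free energy (harmonic, 1 atm) above the separated molecules at ωB97M-V/def2-TZVP//B3LYP-D3(BJ)/def2-SVP in the gas phase. Treating the low modes separately brings a barrier of 17.4 kcal/mol in free energy (low modes after Grimme, 1 atm) above the separated molecules at ωB97M-V/def2-TZVP//B3LYP-D3(BJ)/def2-SVP in the gas phase. A change of standard state brings a barrier of 15.4 kcal/mol in free energy (harmonic, 1 M) above the separated molecules at ωB97M-V/def2-TZVP//B3LYP-D3(BJ)/def2-SVP in the gas phase. With the low-mode treatment back in place, the step shows a barrier of 15.5 kcal/mol in free energy (low modes after Grimme, 1 M) above the separated molecules at ωB97M-V/def2-TZVP//B3LYP-D3(BJ)/def2-SVP in the gas phase.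

All of these start from the two molecules far apart. What happens to the count if it starts from the pair once they have come together? From there, the electronic energy shows a barrier of 14.5 kcal/mol in electronic energy above the complex of the two partners at ωB97M-V/def2-TZVP//B3LYP-D3(BJ)/def2-SVP in the gas phase. The free energy from that same starting point comes to a barrier of 16.1 kcal/mol in free energy (harmonic, 1 atm) above the complex of the two partners at ωB97M-V/def2-TZVP//B3LYP-D3(BJ)/def2-SVP in the gas phase. Counted from the complex of the two partners the barrier in electronic energy at B3LYP-D3(BJ)/def2-SVP in the gas phase is 13.1 kcal/mol higher than counted from the separated molecules. Keep basis-set superposition in mind: with a double-zeta basis, partners that sit close use each other's basis functions, so the complex and the saddle point both come out a few kcal/mol too low relative to the separated molecules.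

Past the saddle point, the path leads to `BNC(C)(C)C` and `CCO`. The step shows a reaction energy in electronic energy between the minima at the two ends of the path at B3LYP-D3(BJ)/def2-SVP in the gas phase that comes to -14.1 kcal/mol. It also shows a reaction energy in electronic energy between the minima at the two ends of the path at ωB97M-V/def2-TZVP//B3LYP-D3(BJ)/def2-SVP in the gas phase that comes to -15.1 kcal/mol.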